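The bonds to be made and broken are read from the labels of `C/[N:5]=[C:3](\C)[O:2][C:1](=O)O>>C[N:5]([C:1](=O)O)[C:3](C)=[O:2]`: C1-N5 forms and C1-O2 breaks. A carbon-nitrogen bond forms, a carbon-oxygen bond breaks, a carbon-oxygen single bond becomes a double bond and a carbon-nitrogen double bond becomes a single bond: this pattern the step shares with the other members of its class, steps that start from one molecule, all from two public data sets, all recomputed alike. The class takes in which changing bonds share an atom and leaves out all else in a structure; in size the members go up to 9 non-hydrogen atoms. The reactant is one open-chain molecule built round C3. This carbon bears a methyl group, a double bond to N5 and a single bond to O2. N5 bears the other methyl group, and the drawing places the two methyl groups on the same side of the C3-N5 double bond. O2 links C3 to C1, and C1 bears a carbonyl oxygen and a hydroxyl group: the unit on O2 is a carboxyl group. N5 and O2 both stand on C3, and the carboxyl group passes from the oxygen to the nitrogen across that carbon. C3-O2 rises to a double bond and C3-N5 drops to a single bond. At the saddle point C1, O2, C3 and N5 form a ring of four atoms. The product is a carbamic acid: N5 now bears three carbons, those of its methyl group, of the carboxyl group and of a new acetyl group, in which C3 holds O2 as its carbonyl oxygen. Both barriers are electronic energies in the gas phase, counted from the minimum at the reactant end of the path, on geometries from B3LYP-D3(BJ)/def2-SVP. -2.6 kcal/mol: by so much this step's barrier moves from M06-2X/def2-TZVP, 25.8 kcal/mol, to ωB97M-V/def2-TZVP, 23.2 kcal/mol. The 50 steps of its class computed alike show -2.9 kcal/mol in the median for that change, eight of ten between -4.6 kcal/mol and -2.2 kcal/mol: this step lies inside that span. Take the barrier at M06-2X/def2-TZVP of a next step computed alike and add the median of its class; the barrier at ωB97M-V/def2-TZVP should lie within 1.7 kcal/mol of that: it held in eight of ten or more of these steps. This step's own two misses: 2.6 kcal/mol with nothing added, 0.3 kcal/mol with the median added (22.9 kcal/mol against 23.2 kcal/mol); the second is within the allowance. This step is itself among the 50 steps counted.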